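Bonds to make and break, for `C[C@H]1N[C@:6]1(C)[C:4]#[N:3]>>C[C@H]1N[C@:6]1(C)[N+:3]#[C-:4]`: C6-N3 forms and C6-C4 breaks. What changes in this step is this: a carbon-nitrogen bond forms and a carbon-carbon bond breaks; the class of this step holds steps that start from one molecule, taken from two public data sets and computed anew, that share one pattern of such changes with it. The class takes in which changing bonds share an atom and leaves out all else in a structure; in size the members go up to 10 non-hydrogen atoms.

The reactant is an aziridine: a three-membered ring of one nitrogen and two carbons, with a hydrogen on the ring nitrogen. C6 is one of the ring carbons. It has four bonds to non-hydrogen atoms: the ring nitrogen, the other ring carbon, a methyl group and C4 of the cyano group. The other ring carbon carries a methyl group and a hydrogen. In the cyano group C4 and N3 share a triple bond, and N3 is the terminal atom, bonded to C4 alone. No atom in the reactant has a formal charge. Both changing bonds meet at C6, and the two atoms that trade places on it are the two ends of that triple bond. Reactant and product are isomers. What is new in the product is an isocyano group on C6: N3 is now the attached atom, bonded to C6 and C4, with a formal positive charge, and C4 is the terminal atom, bonded to N3 alone, with a formal negative charge.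

The geometries come from B3LYP-D3(BJ)/def2-SVP; the barriers, electronic energies in the gas phase, count from the minimum at the reactant end of the path. This step's barrier reads 56.2 kcal/mol at M06-2X/def2-TZVP and 55.3 kcal/mol at ωB97M-V/def2-TZVP, a move by -0.9 kcal/mol. The 297 steps of its class computed alike show -0.6 kcal/mol in the median for that change, eight of ten between -1.4 kcal/mol and +2.3 kcal/mol: this step lies inside that span. The class's median move, -0.6 kcal/mol, is smaller than the allowance, so it is the allowance that counts; take the barrier at M06-2X/def2-TZVP of a next step computed alike and add the median of its class; the barrier at ωB97M-V/def2-TZVP should lie within 2.9 kcal/mol of that: eight of ten or more of the counted steps lay inside. Taken as it is, this step's barrier at M06-2X/def2-TZVP misses the one at ωB97M-V/def2-TZVP by 0.9 kcal/mol; the sum with the median, 55.6 kcal/mol, is 0.3 kcal/mol off, within the allowance. This step belongs to the 297 steps counted.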